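In `CC(=O)/[CH:7]=[N+:2](/C)[O-:4].c1coc(C[C:9]#[CH:5])n1>>CC(=O)[C@@H:7]1[N:2](C)[O:4][C:9](Cc2ncco2)=[CH:5]1`, C7 carries an acetyl group and one hydrogen and stands in a double bond to N2, which bears a methyl group and O4. N2 has a formal positive charge and O4 a formal negative one. C5 is the terminal carbon of the triple bond and carries one hydrogen. C9, the internal carbon, carries a methylene group joined to an oxazole ring. Two bonds form, C7-C5 and O4-C9, and a ring of five atoms closes. C7-N2 drops to a single bond, and C5-C9 drops to a double bond.

The step drawn here, read from left to right, is a 1,3-dipolar cycloaddition of a nitrone to an alkyne.

The forecaster reasoned that the acetyl group on C7 would lower the frontier orbital energies of the dipole. It reasoned that the methylene group would insulate the triple bond from the oxazole ring and leave the alkyne weakly activated. The forecaster judged that such an alkyne would still need thermal activation. The forecaster expected a strongly downhill reaction, because the product would keep a strong double bond and lose only the weaker second pi bond of the triple bond.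

The height of the saddle point is the first question. The setting, unless another is named: electronic energy, ωB97M-V/def2-TZVP//B3LYP-D3(BJ)/def2-SVP, the gas phase, with a barrier measured from the separated molecules. The calculation finds a barrier of 9.3 kcal/mol at ωB97M-V/def2-TZVP//B3LYP-D3(BJ)/def2-SVP in the gas phase, in electronic energy, above the separated molecules. The blind forecast of 16.5 kcal/mol for the barrier in electronic energy above the separated molecules at ωB97M-V/def2-TZVP//B3LYP-D3(BJ)/def2-SVP in the gas phase turned out 7.2 kcal/mol too high.

Zero-point energy is the vibrational energy that a molecule retains even in its lowest state. Included, it gives a barrier of 10.1 kcal/mol at ωB97M-V/def2-TZVP//B3LYP-D3(BJ)/def2-SVP in the gas phase, in electronic energy with zero-point energy, above the separated molecules. Enthalpy comes to a barrier of 9.7 kcal/mol at ωB97M-V/def2-TZVP//B3LYP-D3(BJ)/def2-SVP in the gas phase, in enthalpy, above the separated molecules. The next kind of energy is free energy, and there the saddle point stands at a barrier of 23.4 kcal/mol at ωB97M-V/def2-TZVP//B3LYP-D3(BJ)/def2-SVP in the gas phase, in free energy (harmonic, 1 atm), above the separated molecules. The treatment of low modes after Grimme gives a barrier of 24.2 kcal/mol at ωB97M-V/def2-TZVP//B3LYP-D3(BJ)/def2-SVP in the gas phase, in free energy (low modes after Grimme, 1 atm), above the separated molecules. The standard state then comes in, with a barrier of 21.5 kcal/mol at ωB97M-V/def2-TZVP//B3LYP-D3(BJ)/def2-SVP in the gas phase, in free energy (harmonic, 1 M), above the separated molecules for the harmonic treatment and a barrier of 22.3 kcal/mol at ωB97M-V/def2-TZVP//B3LYP-D3(BJ)/def2-SVP in the gas phase, in free energy (low modes after Grimme, 1 M), above the separated molecules for the treatment of low modes.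

The zero of the count can change as well. The two partners also form a complex, and that minimum is a starting point of its own. From it the calculation counts a barrier of 17.3 kcal/mol at ωB97M-V/def2-TZVP//B3LYP-D3(BJ)/def2-SVP in the gas phase, in electronic energy, above the complex of the two partners. Free energy from that same minimum comes to a barrier of 19.8 kcal/mol at ωB97M-V/def2-TZVP//B3LYP-D3(BJ)/def2-SVP in the gas phase, in free energy (harmonic, 1 atm), above the complex of the two partners.

Now to where the step leads. The reaction has a reaction energy of -52.8 kcal/mol at ωB97M-V/def2-TZVP//B3LYP-D3(BJ)/def2-SVP in the gas phase, in electronic energy, between the separate, relaxed molecules of the two sides. The blind forecast of -42.0 kcal/mol for the reaction energy in electronic energy between the separate, relaxed molecules of the two sides at ωB97M-V/def2-TZVP//B3LYP-D3(BJ)/def2-SVP in the gas phase turned out 10.8 kcal/mol too high. The path has a reaction energy of -44.8 kcal/mol at ωB97M-V/def2-TZVP//B3LYP-D3(BJ)/def2-SVP in the gas phase, in electronic energy, between the minima at the two ends of the path. The same path shows a reaction energy of -38.8 kcal/mol at B3LYP-D3(BJ)/def2-SVP in the gas phase, in electronic energy, between the minima at the two ends of the path.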